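What sits on the reacting atoms, as drawn? In `N#CC[N:3]=[N+:2]=[N-:9]` the cyanomethyl group stands on N3, the middle nitrogen N2 bears no group, and N9 is the bare end of the chain of three nitrogens. In `c1ccc(CC[C:6]#[CH:7])cc1` the phenylethyl chain stands on C6, while C7 carries a hydrogen and nothing else. Those two facts are all that distinguish the ends of each molecule, and they define the fork.

One path is drawn as `N#CC[N:3]=[N+:2]=[N-:9].c1ccc(CC[C:6]#[CH:7])cc1>>N#CC[n:3]1[n:2][n:9][cH:7][c:6]1CCc1ccccc1`. Here N3-C6 forms and N9-C7 forms, which brings the substituted carbon to the substituted nitrogen. The other path is drawn as `N#CC[N:3]=[N+:2]=[N-:9].c1ccc(CC[C:6]#[CH:7])cc1>>N#CC[n:3]1[n:2][n:9][c:6](CCc2ccccc2)[cH:7]1`. Here N3-C7 forms and N9-C6 forms, which brings the substituted carbon to the terminal nitrogen. Each product holds a ring of five atoms, three nitrogens and two carbons, and the two products differ in where the chain stands on that ring.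

What might the structures alone lead one to expect? The forecaster reasoned that the cyanomethyl group on N3 would lower the orbitals of the azide. It reasoned that the filled orbital of the alkyne and the empty orbital of the azide would then matter more. The forecaster expected the empty orbital to be largest on N9 and the filled orbital to be largest on C7. The forecaster thought that this match would favour the path joining N3 to C6 and N9 to C7. The forecaster argued that the same path would press the chain on C6 against the cyanomethyl group on N3. It judged that both effects would be small and would nearly cancel. The forecaster expected that the two barriers would come out about the same, and that the balance would tip by a hair toward the path with the substituted carbon at the terminal nitrogen.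

Any test of this needs numbers, and numbers need terms: what follows is electronic energy at ωB97M-V/def2-TZVP on geometries from B3LYP-D3(BJ)/def2-SVP in the gas phase, with each barrier counted from the separated molecules, wherever nothing else is named. The blind forecast that the two barriers would come out about the same does not hold: the barrier in electronic energy above the separated molecules at ωB97M-V/def2-TZVP//B3LYP-D3(BJ)/def2-SVP in the gas phase on the substituted carbon at substituted nitrogen path, 16.4 kcal/mol, is lower than that on the substituted carbon at terminal nitrogen path, 17.5 kcal/mol. On the size of the gap, the blind forecast of 0.6 kcal/mol for the gap between the two barriers in electronic energy above the separated molecules at ωB97M-V/def2-TZVP//B3LYP-D3(BJ)/def2-SVP in the gas phase came out 0.5 kcal/mol too small.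

A sceptic still wants the separation stated directly. In the calculation, the barrier in electronic energy above the separated molecules at ωB97M-V/def2-TZVP//B3LYP-D3(BJ)/def2-SVP in the gas phase of the substituted carbon at substituted nitrogen path lies 1.1 kcal/mol below that of the substituted carbon at terminal nitrogen path. Of the two routes examined, the substituted carbon at substituted nitrogen path is favoured over the substituted carbon at terminal nitrogen path, of the paths computed.

What about the products at the end of each path? The reaction energy in electronic energy between the separate, relaxed molecules of the two sides at ωB97M-V/def2-TZVP//B3LYP-D3(BJ)/def2-SVP in the gas phase on the substituted carbon at substituted nitrogen path, -78.6 kcal/mol, is lower than that on the substituted carbon at terminal nitrogen path, -75.9 kcal/mol.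

Next come the transition states, and the question of how far the new bonds have come at each. For that a measure must be named: bond orders are Wiberg bond orders in the IAO basis, at B3LYP-D3(BJ)/def2-SVP. N3-C6 has made 19% of its change in bond order at the transition state of the substituted carbon at substituted nitrogen path, and N9-C7 has made 26% of its change in bond order. The other path gets the same question. N3-C7 has made 22% of its change in bond order at the transition state of the substituted carbon at terminal nitrogen path, and N9-C6 has made 22% of its change in bond order. At the transition state of the substituted carbon at terminal nitrogen path, N3-C7 and N9-C6 are about equally far along.

Can the balance between the two new bonds be put in one number for each path? The synchronicity at the transition state of the substituted carbon at terminal nitrogen path, 1.00, is larger than that at the transition state of the substituted carbon at substituted nitrogen path, 0.85. And how do the averages over both bonds compare? The mean share of their change in bond order that the two forming bonds have made at the transition state of the substituted carbon at terminal nitrogen path, 22%, and that at the transition state of the substituted carbon at substituted nitrogen path, 22%, are about the same. Where do the saddle points stand along their paths? The transition state is early in both paths.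

One check remains, on the energies from the geometry calculation itself: the barrier in electronic energy above the separated molecules at B3LYP-D3(BJ)/def2-SVP in the gas phase on the substituted carbon at terminal nitrogen path, 11.0 kcal/mol, is higher than that on the substituted carbon at substituted nitrogen path, 9.4 kcal/mol.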